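What has to be made and what has to be broken in `C/[N+:9]([O-:4])=[CH:7]/c1cccs1.COC[C:8]#[N:3]>>COC[C:8]1=[N:3][C@@H:7](c2cccs2)[N:9](C)[O:4]1`? Two bonds form, C7-N3 and O4-C8. As drawn, no pair of atoms loses its bond outright. C7-N9 drops to a single bond. N3-C8 is drawn triple in `COC[C:8]#[N:3]` and double in `COC[C:8]1=[N:3][C@@H:7](c2cccs2)[N:9](C)[O:4]1`. The product holds a ring of five atoms: C8, N3, C7, N9 and O4. C7 keeps its thiophene ring, and N9 keeps its methyl group.

As drawn, from left to right, this step is a 1,3-dipolar cycloaddition of a nitrone to a nitrile.

Before any energy is trusted, where do the structures come from? The saddle point and the minima on both sides were optimised at B3LYP-D3(BJ)/def2-SVP, and at that saddle point the reacting atoms form a ring of five atoms. Every other level below is a single point on those structures. So what has to be known is plain. How high is the barrier at each level? What lies between the two ends of the path? How far does each level stand from the level of the optimisation?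

Now the convention: barriers are counted from the complex of the two partners; unless something else is named they are given in electronic energy, in the gas phase, at B3LYP-D3(BJ)/def2-SVP. The level of the optimisation itself has a 24.2 kcal/mol barrier in electronic energy above the complex of the two partners at B3LYP-D3(BJ)/def2-SVP in the gas phase. Taking another basis set for the single point, the calculation has a 23.1 kcal/mol barrier in electronic energy above the complex of the two partners at B3LYP-D3(BJ)/6-31G(d)//B3LYP-D3(BJ)/def2-SVP in the gas phase. A second functional on the original basis set brings a 21.2 kcal/mol barrier in electronic energy above the complex of the two partners at PBE0-D3(BJ)/def2-SVP//B3LYP-D3(BJ)/def2-SVP in the gas phase. That second functional on a third basis set brings a 23.1 kcal/mol barrier in electronic energy above the complex of the two partners at PBE0-D3(BJ)/def2-TZVP//B3LYP-D3(BJ)/def2-SVP in the gas phase. The remaining level differs in both functional and basis set, and there the saddle point stands at a 26.1 kcal/mol barrier in electronic energy above the complex of the two partners at ωB97X-D/6-311+G(d,p)//B3LYP-D3(BJ)/def2-SVP in the gas phase.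

And the two ends of the path? The level of the optimisation has a -5.6 kcal/mol reaction energy in electronic energy between the minima at the two ends of the path at B3LYP-D3(BJ)/def2-SVP in the gas phase. Its counterpart with the other basis set is a -6.6 kcal/mol reaction energy in electronic energy between the minima at the two ends of the path at B3LYP-D3(BJ)/6-31G(d)//B3LYP-D3(BJ)/def2-SVP in the gas phase. The second functional brings a -13.8 kcal/mol reaction energy in electronic energy between the minima at the two ends of the path at PBE0-D3(BJ)/def2-SVP//B3LYP-D3(BJ)/def2-SVP in the gas phase, and on the third basis set a -11.3 kcal/mol reaction energy in electronic energy between the minima at the two ends of the path at PBE0-D3(BJ)/def2-TZVP//B3LYP-D3(BJ)/def2-SVP in the gas phase. The remaining level has a -9.4 kcal/mol reaction energy in electronic energy between the minima at the two ends of the path at ωB97X-D/6-311+G(d,p)//B3LYP-D3(BJ)/def2-SVP in the gas phase.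

What separates each barrier from the one at the level of the optimisation? Take the other basis set: going from B3LYP-D3(BJ)/def2-SVP to B3LYP-D3(BJ)/6-31G(d)//B3LYP-D3(BJ)/def2-SVP, in electronic energy in the gas phase, lowers the barrier, counted from the complex of the two partners, by 1.1 kcal/mol. For the second functional, going from B3LYP-D3(BJ)/def2-SVP to PBE0-D3(BJ)/def2-SVP//B3LYP-D3(BJ)/def2-SVP, in electronic energy in the gas phase, lowers the barrier, counted from the complex of the two partners, by 3.0 kcal/mol. On the third basis set, going from B3LYP-D3(BJ)/def2-SVP to PBE0-D3(BJ)/def2-TZVP//B3LYP-D3(BJ)/def2-SVP, in electronic energy in the gas phase, lowers the barrier, counted from the complex of the two partners, by 1.1 kcal/mol. The remaining level closes the account: going from B3LYP-D3(BJ)/def2-SVP to ωB97X-D/6-311+G(d,p)//B3LYP-D3(BJ)/def2-SVP, in electronic energy in the gas phase, raises the barrier, counted from the complex of the two partners, by 1.9 kcal/mol.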